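What sits on the reacting atoms? In `COC(OC)[c:4]1[n:9][n:7][cH:10][n:6][n:11]1` the six-membered ring holds four nitrogen atoms and two carbon atoms. C4 carries the dimethoxymethyl group and C10 carries a hydrogen. N9 and N11 stand beside C4, and N7 and N6 stand beside C10. In `[CH:8]#[CH:3]`, C8 and C3 each carry a hydrogen and are joined by a triple bond.

Which bonds change? The step as drawn is `COC(OC)[c:4]1[n:9][n:7][cH:10][n:6][n:11]1.[CH:8]#[CH:3]>>COC(OC)[C@@:4]12[N:9]=[N:7][C@@H:10]([N:6]=[N:11]1)[CH:3]=[CH:8]2`. The step drawn here, read from left to right, is a Diels-Alder reaction of an azine with an alkyne. Two bonds form, C4-C8 and C10-C3. C4-N9, C4-N11, N7-C10 and N6-C10 each drop to a single bond, while N9-N7 and N11-N6 each rise to a double bond. C8-C3 is drawn as a double bond in the product.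

What should one look for from the structures alone? The forecaster judged the ring strongly electron-deficient and the alkyne a poor partner. It reasoned that the cost of giving up the ring would weigh on the barrier. The forecaster reasoned that C4 and C10 were electronically alike, so the two new bonds should change together. The transition state should then be central, and the path should run in one stage through it.

On what footing do the energies stand? The level is B3LYP-D3(BJ)/def2-SVP in the gas phase, the energies are given in electronic energy and a barrier is counted from the complex of the two partners, unless something else is named. The bond orders are of Wiberg's kind, in the IAO basis and the charges are IAO charges.

Where does the transition state lie? The transition state is reached at 42% of the stretch of the path in which the bonds change. The two bonds to read there are C4-C8 and C10-C3: 42% into the stretch of the path in which the bonds change, the electronic energy at B3LYP-D3(BJ)/def2-SVP in the gas phase stands at 17.4 kcal/mol above the complex of the two partners; C4-C8 is 2.20 Å long (bond order 0.31), C10-C3 is 2.15 Å long (0.34).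

How do these two bonds stand against each other at that point? At the transition state, C10-C3 and C4-C8 are about equally far along.

What kind of transition state is this? The blind forecast that the transition state would be central does not hold: judged by how far the bond changes have come at the transition state, 31% on average (under 40% early, over 60% late), the transition state is early; the per cent of the stretch says where it lies on the way, which is another measure.

How high is the climb? The calculation gives a barrier of 19.8 kcal/mol at ωB97M-V/def2-TZVP//B3LYP-D3(BJ)/def2-SVP in the gas phase, in electronic energy, above the complex of the two partners. On the path itself it comes to a barrier of 17.4 kcal/mol at B3LYP-D3(BJ)/def2-SVP in the gas phase, in electronic energy, above the complex of the two partners. The blind forecast of 25.0 kcal/mol for the barrier in electronic energy above the complex of the two partners at B3LYP-D3(BJ)/def2-SVP in the gas phase proved 7.6 kcal/mol too high.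

Do the two new bonds change as one along the path? C4-C8 is half changed at 57% of the stretch of the path in which the bonds change, and C10-C3 is half changed at 54% of that stretch. The blind forecast that the two bonds would change together along the path is left without a verdict here.

How many stages does the path have? The forecast that the path would run in one stage holds: along the path the bonds change in one stage.

What becomes of C4-C8 and C10-C3 beyond the saddle point? 96% into the stretch of the path in which the bonds change, the electronic energy at B3LYP-D3(BJ)/def2-SVP in the gas phase stands at 31.1 kcal/mol below the complex of the two partners; C4-C8 is 1.61 Å long (bond order 0.95), C10-C3 is 1.56 Å long (0.98).

The path goes on beyond the point at 96% of that stretch: the energy there is still 6.9 kcal/mol above the minimum at the product end of the path. For the step as drawn the calculation finds a reaction energy of -38.0 kcal/mol at B3LYP-D3(BJ)/def2-SVP in the gas phase, in electronic energy, between the minima at the two ends of the path.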